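The bonds that form in `Clc1ccccc1[N:4]=[N+:1]=[N-:6].FC(F)(F)C[C:9]#[CH:2]>>FC(F)(F)C[c:9]1[n:6][n:1][n:4](-c2ccccc2Cl)[cH:2]1` are N4-C2 and N6-C9, and no bond is drawn as breaking. N4 carries the chlorophenyl ring, C9 carries the methylene next to the trifluoromethyl group, and C2 carries the hydrogen. The product holds a five-membered ring with three nitrogens in a row.

The step drawn here, read from left to right, is a 1,3-dipolar cycloaddition of an azide to an alkyne.

Before any barrier is trusted, what has to be known? Where the structures came from, to begin with: the saddle point and the minima on both sides were optimised at B3LYP-D3(BJ)/def2-SVP, in the gas phase, and every other level here is a single point on those geometries. How high is the saddle point at that level, what does each other level give for it, and how far do those numbers stand from the first? Unless something else is named, barriers are counted from the separated molecules and given in electronic energy, in the gas phase, at B3LYP-D3(BJ)/def2-SVP.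

Start at the geometry's own level, where the calculation has a barrier of 12.3 kcal/mol at B3LYP-D3(BJ)/def2-SVP in the gas phase, in electronic energy, above the separated molecules. A single point that leaves out the dispersion term comes to a barrier of 17.9 kcal/mol at B3LYP/def2-SVP//B3LYP-D3(BJ)/def2-SVP in the gas phase, in electronic energy, above the separated molecules. Does a different level leave that first figure standing? One single point brings a barrier of 15.9 kcal/mol at M06-2X/6-31G(d)//B3LYP-D3(BJ)/def2-SVP in the gas phase, in electronic energy, above the separated molecules. A further one gives a barrier of 14.3 kcal/mol at PBE0-D3(BJ)/def2-TZVP//B3LYP-D3(BJ)/def2-SVP in the gas phase, in electronic energy, above the separated molecules. Two levels remain, and each has to be asked in turn. The first returns a barrier of 16.3 kcal/mol at ωB97X-D/def2-SVP//B3LYP-D3(BJ)/def2-SVP in the gas phase, in electronic energy, above the separated molecules. The second returns a barrier of 17.0 kcal/mol at ωB97M-V/def2-TZVP//B3LYP-D3(BJ)/def2-SVP in the gas phase, in electronic energy, above the separated molecules.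

And the other end of the step? A barrier alone leaves open what lies between the two sides, and that question goes to each level as well. The geometry's own level has a reaction energy of -74.0 kcal/mol at B3LYP-D3(BJ)/def2-SVP in the gas phase, in electronic energy, between the separate, relaxed molecules of the two sides. Leaving out the dispersion term gives a reaction energy of -68.0 kcal/mol at B3LYP/def2-SVP//B3LYP-D3(BJ)/def2-SVP in the gas phase, in electronic energy, between the separate, relaxed molecules of the two sides. The next single point brings a reaction energy of -79.5 kcal/mol at M06-2X/6-31G(d)//B3LYP-D3(BJ)/def2-SVP in the gas phase, in electronic energy, between the separate, relaxed molecules of the two sides. After it stands a reaction energy of -77.3 kcal/mol at PBE0-D3(BJ)/def2-TZVP//B3LYP-D3(BJ)/def2-SVP in the gas phase, in electronic energy, between the separate, relaxed molecules of the two sides. The remaining two levels return a reaction energy of -81.1 kcal/mol at ωB97X-D/def2-SVP//B3LYP-D3(BJ)/def2-SVP in the gas phase, in electronic energy, between the separate, relaxed molecules of the two sides and a reaction energy of -75.4 kcal/mol at ωB97M-V/def2-TZVP//B3LYP-D3(BJ)/def2-SVP in the gas phase, in electronic energy, between the separate, relaxed molecules of the two sides.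

One question is still open: how far does each barrier stand from the geometry's own level, and in which direction? The dispersion term comes up for inspection to begin with. At B3LYP-D3(BJ)/def2-SVP, in electronic energy, the D3(BJ) dispersion term lowers the barrier, counted from the separated molecules, by 5.6 kcal/mol. Taking the levels in the same order, going from B3LYP-D3(BJ)/def2-SVP to M06-2X/6-31G(d)//B3LYP-D3(BJ)/def2-SVP, in electronic energy in the gas phase, raises the barrier, counted from the separated molecules, by 3.6 kcal/mol. Next, going from B3LYP-D3(BJ)/def2-SVP to PBE0-D3(BJ)/def2-TZVP//B3LYP-D3(BJ)/def2-SVP, in electronic energy in the gas phase, raises the barrier, counted from the separated molecules, by 2.0 kcal/mol. Then, going from B3LYP-D3(BJ)/def2-SVP to ωB97X-D/def2-SVP//B3LYP-D3(BJ)/def2-SVP, in electronic energy in the gas phase, raises the barrier, counted from the separated molecules, by 4.0 kcal/mol. Finally, going from B3LYP-D3(BJ)/def2-SVP to ωB97M-V/def2-TZVP//B3LYP-D3(BJ)/def2-SVP, in electronic energy in the gas phase, raises the barrier, counted from the separated molecules, by 4.7 kcal/mol.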